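What happens to the bonds in this step, and what can I carry from it to a further step of its kind?

Start with the groups on the reacting atoms, as drawn in `C[C@:9](N)([CH:6]=O)[CH:2]=[CH2:1]>>C/[C:9](N)=[CH:2]\[CH2:1][CH:6]=O`: C9 bears a methyl group and an amino group and is joined to the aldehyde carbon C6 and to C2, and C2 with C1 makes up a vinyl group. Sorted by what happens to the bonds, this step stands with steps that start from one molecule, from two public data sets, recomputed at one level, in which likewise a carbon-carbon bond forms, a carbon-carbon bond breaks, a carbon-carbon single bond becomes a double bond and a carbon-carbon double bond becomes a single bond. The class takes in which changing bonds share an atom and leaves out all else in a structure; in size the members go up to 10 non-hydrogen atoms.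

Now let us go through the step slowly. The four groups on C9 all differ, so C9 is a stereocentre. C6 carries one hydrogen and a double bond to oxygen. C2 carries one hydrogen, and C1 is the methylene end of the vinyl group, with two hydrogens. The aldehyde carbon is the atom that changes its carbon neighbour: C9-C6 breaks and C6-C1 forms, a new bond at that methylene end. C9-C2 rises to a double bond, and C2-C1 drops to a single bond. At the saddle point the reacting atoms C9, C6, C1 and C2 form a ring of four atoms. The product is an enamine: C9 now bears the methyl group, the amino group and the new double bond to C2, and C1 is a methylene carbon set between C2 and the aldehyde carbon C6.

Measured from the minimum at the reactant end of the path, the two barriers share one level, B3LYP-D3(BJ)/def2-SVP, which also gave geometries and harmonic frequencies; the gas counts as ideal, 1 atm, 298.15 K; in this class one molecule passes through the saddle point. To reach a free energy of activation the electronic barrier is corrected for zero-point energy, for thermal enthalpy and, through minus the temperature times its change, for entropy. The electronic barrier of this step, 57.6 kcal/mol, becomes 55.6 kcal/mol in free energy: the correction amounts to -2.0 kcal/mol. In the 812 steps counted for this class the median correction is -2.1 kcal/mol, four in five from -3.8 kcal/mol to -0.1 kcal/mol; this step's correction lies inside that range. For a further step of the class: its electronic barrier less 2.1 kcal/mol, margin 2.0 kcal/mol: enough in at least four of five counted steps. Applied here the rule yields 55.5 kcal/mol, the calculation 55.6 kcal/mol; that leaves 0.1 kcal/mol, which is inside the margin.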